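`COC(C)(C)[C:3]#[CH:5].C[S:1][OH:8]`

Where does H8 stand at the saddle point, on its way from O8 to C3?

I write the step down as drawn: `COC(C)(C)[C:3]#[CH:5].C[S:1][OH:8]>>COC(C)(C)/[CH:3]=[CH:5]/[S@@:1](C)=[O:8]`. As drawn, from left to right, this step is a syn addition of a sulfenic acid to an alkyne over five centres, giving the vinyl sulfoxide. Partner A is `[CH:5]#[C:3]C(C)(C)OC`, which bears C3 and C5, and partner B is `C[S:1][OH:8]`, which bears S1, O8 and H8.

I read the drawing atom by atom. C3 and C5 are joined by a triple bond. C5 carries one hydrogen. C3 is attached to a carbon that bears two methyl groups and a methoxy group. On the other side, S1 carries a methyl group and O8, and O8 carries H8.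

Now the right-hand side. C3 holds the former H8. C5 holds S1. Three bonds are in play: C3-H8 forms, C5-S1 forms, O8-H8 breaks. C3-C5 is drawn triple on the left and double on the right. The link between sulfur and oxygen is drawn single on the left and double on the right.

I have four questions. Do these bonds change in a single stage or in separate stages? How far has each come at the saddle point? Which partner gives up charge? How high is the climb?

I go to the saddle point. The calculation finds a single imaginary frequency of 860i cm-1 there. The optimised structure has 1.46 Å for C3-H8 and 2.34 Å for C5-S1 and 1.15 Å for O8-H8 at the transition state. I need bond orders for the hydrogen's position. Charges are IAO charges and bond orders are Wiberg bond orders in the IAO basis, at B3LYP-D3(BJ)/def2-SVP. For H8 I read O8-H8 with a bond order of 0.53 at the transition state and C3-H8 with a bond order of 0.35. At the transition state, O8-H8 and C3-H8 are about equally far along. Along the path O8-H8 and C3-H8 change together.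

That leaves the sulfur side. C5-S1 has covered 47% of the way to its product bond order at the transition state. Now the three bonds as a group. On average the three forming and breaking bonds stand at 40% of their change in bond order. Along the path the bonds change in one stage, and the saddle point is central.

What moves in the imaginary mode? Of the stretching of the three forming and breaking bonds in the imaginary mode, C3-H8 makes up 56%. Of the stretching of the three forming and breaking bonds in the imaginary mode, O8-H8 makes up 43%.

Now the charge. Partner B has given up 0.18 e of charge at the transition state, and partner A has taken up 0.18 e of charge at the transition state. Which atom of partner B shows it? I check sulfur and find S1 with a charge of 0.33 e at the reactant end of the path and S1 with a charge of 0.64 e at the transition state. On the receiving side I check C3 and find C3 with a charge of -0.05 e at the reactant end of the path and C3 with a charge of -0.19 e at the transition state.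

Last comes the energy. Unless something else is named, barriers are counted from the separated molecules and given in electronic energy, in the gas phase, at ωB97X-D/def2-SVP//B3LYP-D3(BJ)/def2-SVP. The calculation gives a barrier that comes to 12.1 kcal/mol above the separated molecules, in electronic energy at ωB97X-D/def2-SVP//B3LYP-D3(BJ)/def2-SVP in the gas phase. Where does the step end? It ends with a reaction energy of -26.6 kcal/mol between the separate, relaxed molecules of the two sides, in electronic energy at ωB97X-D/def2-SVP//B3LYP-D3(BJ)/def2-SVP in the gas phase.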